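`c1cc(-c2c[cH:6][cH:2][cH:9][c:8]2[O:7][CH2:10][CH:3]=[CH2:5])co1`

A: On the benzene ring, C8 carries O7, the oxygen of an allyl ether. O7 is joined to the methylene carbon C10, and C10 to C3, which has a double bond to the terminal carbon C5. Next to C8 stands C9, which carries only a hydrogen; the ring carbon on the other side of C8 carries the furan ring. The step as drawn is `c1cc(-c2c[cH:6][cH:2][cH:9][c:8]2[O:7][CH2:10][CH:3]=[CH2:5])co1>>C1=C(c2ccoc2)[C:8](=[O:7])[C@H:9]([CH2:5][CH:3]=[CH2:10])[CH:2]=[CH:6]1`.

B: Which bonds must change to get from one side to the other?

A: C9-C5 forms and O7-C10 breaks. C8-O7 rises to a double bond, C10-C3 rises to a double bond, and C3-C5 drops to a single bond. On the ring side, C9-C8 and C9-C2 each drop to a single bond, and C2-C6 gains double-bond character. In the product, C9 holds its hydrogen and the allyl chain, now attached through C5.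

B: What do we call it?

A: As drawn, from left to right, this step is a Claisen-type [3,3]-sigmatropic rearrangement of an allyl vinyl or allyl aryl ether, sulfide or amine.

B: And the reacting atoms at the saddle point?

A: Six of the eight labelled atoms form a ring there, in a chair, and a bond that changes lies outside it.

B: Then what is open: how high is that saddle point, from where is its height counted, and does the figure stay put at another level?

A: Take the height. The setting, unless another is named: electronic energy, ωB97M-V/def2-TZVP//B3LYP-D3(BJ)/def2-SVP, the gas phase, with a barrier measured from the reactant at its lowest located minimum. For this step the calculation gives a barrier that comes to 37.8 kcal/mol above the reactant at its lowest located minimum, in electronic energy at ωB97M-V/def2-TZVP//B3LYP-D3(BJ)/def2-SVP in the gas phase.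

B: There is one reactant here, with no partners to separate. What other zero is there?

A: The minimum at the reactant end of the path is a starting point of its own. That count gives a barrier that comes to 36.3 kcal/mol above the minimum at the reactant end of the path, in electronic energy at ωB97M-V/def2-TZVP//B3LYP-D3(BJ)/def2-SVP in the gas phase.

B: Now the level. Same structures, other energies?

A: Keeping the structures of the saddle point and of the minima on both sides as B3LYP-D3(BJ)/def2-SVP gave them, the barrier in electronic energy above the reactant at its lowest located minimum in the gas phase is 31.1 kcal/mol at B3LYP-D3(BJ)/def2-SVP, 28.8 kcal/mol at B3LYP-D3(BJ)/6-31G(d), 29.3 kcal/mol at B3LYP-D3(BJ)/def2-TZVP and 37.8 kcal/mol at ωB97M-V/def2-TZVP.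

B: And the shift of each against the level that supplied the geometries?

A: Take the first of them. In electronic energy in the gas phase, the change from B3LYP-D3(BJ)/def2-SVP to B3LYP-D3(BJ)/6-31G(d)//B3LYP-D3(BJ)/def2-SVP lowers the barrier, counted from the reactant at its lowest located minimum, by 2.3 kcal/mol.

B: And the other one?

A: In electronic energy in the gas phase, the change from B3LYP-D3(BJ)/def2-SVP to B3LYP-D3(BJ)/def2-TZVP//B3LYP-D3(BJ)/def2-SVP lowers the barrier, counted from the reactant at its lowest located minimum, by 1.8 kcal/mol.

B: Where does the step lead?

A: The path ends at `C=CC[C@@H]1C=CC=C(c2ccoc2)C1=O`. The step has a reaction energy of 7.6 kcal/mol between the minima at the two ends of the path, in electronic energy at ωB97M-V/def2-TZVP//B3LYP-D3(BJ)/def2-SVP in the gas phase. The same path has a reaction energy of 7.7 kcal/mol between the minima at the two ends of the path, in electronic energy at B3LYP-D3(BJ)/def2-SVP in the gas phase.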